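The forecaster saw two drawn molecules, the adduct, the bonds that change, and the shape of the saddle point: endo, s-cis, with the reacting atoms in a ring of six. It saw no energy, no length and no bond order.

What do the drawings say? Partner A is `Br[c:1]1[cH:3][cH:7][cH:5]o1`, which bears C1, C3, C5 and C7, and partner B is `[CH2:9]=[C:4](Br)C(=O)OC`, which bears C4 and C9. In the product the two molecules are joined by two new bonds: C1-C4 forms and C5-C9 forms. C1 bears a bromine. C4 bears a bromine and the ester group. C5 bears a hydrogen, and C9 is a methylene end. The ring oxygen of partner A, bonded to C1 and C5, ends up as the bridge of a bicyclic adduct. Inside partner A, C1-C3 drops to a single bond, C7-C5 drops to a single bond, and C3-C7 rises to a double bond. In partner B, C4-C9 drops to a single bond.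

How high would the barrier be? The forecaster reasoned that the furan ring gives up its delocalization on the way to the adduct, so the barrier should lie above that of an open-chain diene. It expected a further cost in free energy from two molecules becoming one. The forecaster thought that the ester group, kept in conjugation with the alkene, would take some of this cost back.

How long would the two forming bonds be at the saddle point? The forecaster argued that C1-C4 joins the two carbons that carry the heaviest substitution, and it expected this bond to lag. The forecaster pictured C9 as the electron-poor end of the alkene and C5 as a nucleophilic end of the diene, so it expected C5-C9 to be the shorter contact.

Where on the path would the saddle point sit? The forecaster assumed that the reaction would release only a little free energy, so it expected a saddle point in the middle of the path.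

Now the calculation, beginning with geometry. The optimised saddle point, which has a single imaginary frequency of 387i cm-1, shows a C1-C4 distance of 2.63 Å at the transition state. On this contact, the forecast of 2.55 Å for C1-C4 is 0.08 Å shorter than the calculated value and counts as a hit.

The other contact comes next: the same structure has a C5-C9 distance of 1.85 Å. The forecast of 2.15 Å for C5-C9 is 0.30 Å longer than the calculated value.

How far have the bonds come? A convention is needed for that: the bond orders are of Wiberg's kind, in the IAO basis and the charges are IAO charges, at B3LYP-D3(BJ)/def2-SVP. By this count C1-C4 stands at 21% of its change in bond order at the transition state, and C5-C9 stands at 61% of its change in bond order. Over the pair, on average the two forming bonds stand at 41% of their change in bond order. As to the place of the saddle point on the path, the blind forecast that the transition state would be central holds: the saddle point is central.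

What does it cost to reach this structure? For the energies, the level is ωB97M-V/def2-TZVP//B3LYP-D3(BJ)/def2-SVP in the gas phase and the energies are given in free energy (harmonic, 1 M), unless something else is named; a barrier is counted from the separated molecules. Bending the two molecules into their shapes at the saddle point has its price, and the electronic distortion energy of partner B at B3LYP-D3(BJ)/def2-SVP in the gas phase, 14.8 kcal/mol, is smaller than that of partner A, 17.7 kcal/mol. Against this stands an electronic interaction energy of -20.5 kcal/mol between the two distorted partners at the transition state at B3LYP-D3(BJ)/def2-SVP in the gas phase. On the geometry's own method the calculation gives a barrier of 24.6 kcal/mol in free energy (harmonic, 1 M) above the separated molecules at B3LYP-D3(BJ)/def2-SVP in the gas phase. The same geometry, taken to the reference method, yields a barrier of 30.6 kcal/mol in free energy (harmonic, 1 M) above the separated molecules at ωB97M-V/def2-TZVP//B3LYP-D3(BJ)/def2-SVP in the gas phase. For this height, the blind forecast of 27.5 kcal/mol for the barrier in free energy (harmonic, 1 M) above the separated molecules at ωB97M-V/def2-TZVP//B3LYP-D3(BJ)/def2-SVP in the gas phase lies 3.1 kcal/mol under the calculated value.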